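`CC[C:4](=[O:2])/[CH:1]=[C:9](/C)[O:8][C:3](=O)c1ccccn1`

A: One group changes between the two structures, and it is the group on C3. In `CC[C:4](=[O:2])/[CH:1]=[C:9](/C)[O:8][C:3](=O)c1ccccn1` C3 carries a 2-pyridyl ring, and in `CC[C:4](=[O:2])/[CH:1]=[C:9](/C)[O:8][C:3](=O)CC#N` it carries a cyanomethyl group. The ethyl ketone end, C1, C9 and the methyl group on C9 stay as they are.

B: Where does C3 stand in the reaction?

A: In the middle of it. The 2-pyridyl member reacts as `CC[C:4](=[O:2])/[CH:1]=[C:9](/C)[O:8][C:3](=O)c1ccccn1>>CC/[C:4]([O:2][C:3](=O)c1ccccn1)=[CH:1]/[C:9](C)=[O:8]`. O8-C3 breaks and O2-C3 forms, and the acyl unit moves from one oxygen to the other across the chain O8, C9, C1, C4, O2. The varied group is bonded directly to C3, an atom that loses one bond and gains another.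

B: And the chain?

A: C4-C1 rises to a double bond and C9-O8 rises to a double bond, while O2-C4 and C1-C9 each drop to a single bond.

B: Then three questions stay open. Does the group on C3 alter the barrier? Does it alter the two bonds at C3? Does it touch the energy of the step?

A: Take the barrier now. For the energies, barriers are counted from the reactant at its lowest located minimum; unless something else is named they are given in electronic energy, in the gas phase, at ωB97M-V/def2-TZVP//B3LYP-D3(BJ)/def2-SVP. In the calculation, from the 2-pyridyl member to the cyanomethyl member the barrier in electronic energy above the reactant at its lowest located minimum at ωB97M-V/def2-TZVP//B3LYP-D3(BJ)/def2-SVP in the gas phase goes down by 2.2 kcal/mol, from 14.0 kcal/mol to 11.8 kcal/mol.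

B: Now the transition states. O2-C3 is the new bond at the atom carrying the group, and O8-C3 is the bond that breaks there. How long are they with the 2-pyridyl ring on C3?

A: In the optimised structure, O2-C3 at the transition state of the 2-pyridyl member, 1.67 Å, and O8-C3, 1.67 Å, are about the same.

B: And with the cyanomethyl group on C3?

A: There, O2-C3 at the transition state of the cyanomethyl member, 1.65 Å, and O8-C3, 1.66 Å, are about the same.

B: How far has each bond come in its change?

A: The bond orders are of Wiberg's kind, in the IAO basis, at B3LYP-D3(BJ)/def2-SVP. Set side by side, the two members are about the same in the O2-C3 distance, the O8-C3 distance, the share of its change in bond order that O2-C3 has made and the share of its change in bond order that O8-C3 has made, all at the transition state. As for the place on the path, the transition state is central in both members.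

B: Where does the step end? In the reactant, the methyl-bearing C9 holds the ester oxygen O8. In the product, the ethyl-bearing C4 holds the ester oxygen O2. What lies between those two ends?

A: As computed, the reaction energy in electronic energy between the separate, relaxed molecules of the two sides at ωB97M-V/def2-TZVP//B3LYP-D3(BJ)/def2-SVP in the gas phase for the 2-pyridyl member, 0.2 kcal/mol, and that for the cyanomethyl member, 0.4 kcal/mol, are about the same.

B: One more look at the barriers, with the method that gave the geometries?

A: For this step, the barrier in electronic energy above the reactant at its lowest located minimum at B3LYP-D3(BJ)/def2-SVP in the gas phase for the cyanomethyl member, 10.7 kcal/mol, is lower than that for the 2-pyridyl member, 13.9 kcal/mol.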